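A: Let us begin with what the forecaster could see. It had the structures, the bonds that change, the level and the medium in hand, and it had no number from the calculation. The step as drawn is `COC(OC)[C@@H]1C[C@H:7]2[CH:3]=[N:2][C@:8]1(C)[N:1]=[N:5]2>>COC(OC)[C@@H]1C[CH:7]=[CH:3][N:2]=[C:8]1C.[N:5]#[N:1]`.

B: As drawn, from left to right, this step is a retro-Diels-Alder loss of dinitrogen from the bicyclic adduct of an azine and an alkene.

B: What is joined to what in that cage?

A: C7 and C8 are the two bridgeheads. Three bridges of two atoms join them. One bridge is N5 and N1, another is C3 and N2, and the third is a methylene on C7 linked to a ring carbon on C8. That ring carbon bears the dimethoxymethyl group. C8 also carries a methyl group, and C7 carries a hydrogen.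

B: And what has to change in the drawing?

A: C8-N1 and N5-C7 break, and N1 and N5 leave as dinitrogen. The organic product keeps a six-membered ring. In that ring C8-N2 and C7-C3 rise to double bonds, while C3-N2 drops to a single bond.

B: What did the forecaster make of the climb, with only that to go on?

A: The forecaster reasoned that the step should be strongly driven. It reasoned that a very strong triple bond and a conjugated ring would appear, and that a molecule would be set free. The forecaster expected a barrier eased by all of this.

B: Did it treat the two breaking bonds alike?

A: The forecaster judged that the two bonds would differ. It reasoned that the methyl group and the neighbouring N2 should help C8 tolerate partial bond loss better than C7. It expected C8-N1 to be stretched further than N5-C7 at the saddle point.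

B: And the look of the transition state?

A: The forecaster reasoned that a strongly exergonic step should need only moderate stretching of the two bonds. It expected the N1-N5 bond to have moved very little toward a triple bond by the saddle point. It concluded that the transition state would be early.

B: Then to the calculation. Take the bond on the methyl-bearing carbon. What are its distances?

A: The optimised cage has a C8-N1 distance of 1.52 Å at the reactant end of the path, and the saddle point has a C8-N1 distance of 1.81 Å at the transition state. The forecast of 2.15 Å for C8-N1 came out 0.34 Å too long.

B: And the bond on the other bridgehead?

A: For that bond the optimised cage has an N5-C7 distance of 1.51 Å at the reactant end of the path, and the saddle point has an N5-C7 distance of 1.84 Å at the transition state. The forecast of 1.95 Å for N5-C7 came out 0.11 Å too long, which counts as a hit. C8-N1 at the transition state, 1.81 Å, and N5-C7, 1.84 Å, are about the same.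

B: Distances are one measure. What about the bonding itself?

A: For that, by bond order is meant the Wiberg bond order in the IAO basis, by charge the IAO charge, at B3LYP-D3(BJ)/def2-SVP.

B: What do the two breaking bonds carry at the saddle point?

A: The saddle point carries a C8-N1 bond order of 0.57 at the transition state and an N5-C7 bond order of 0.57. Around the ring it has a C8-N2 bond order of 1.24, a C7-C3 bond order of 1.24 and a C3-N2 bond order of 1.59. The departing nitrogens share an N1-N5 bond order of 2.33. That is further toward a triple bond than the forecaster expected.

B: How far along does that put the step?

A: C8-N1 has made 38% of its change in bond order, and N5-C7 has made 39% of its change in bond order. On average the two breaking bonds stand at 38% of their change in bond order. The blind forecast that the transition state would be early holds: the transition state is early.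

B: How do the two bonds run along the path?

A: The path runs in one stage, and along the path N5-C7 and C8-N1 change together. N5-C7 and C8-N1 are about equally far along at the transition state, with a synchronicity of 0.99 at the transition state.

B: What do the charges on the four atoms of the breaking bonds do?

A: On one carbon the calculation has a charge of 0.18 e on C8 at the reactant end of the path and a charge of 0.19 e on C8 at the transition state. On the other carbon it has a charge of -0.08 e on C7 at the reactant end of the path and a charge of -0.10 e on C7 at the transition state. The nitrogen bound to the methyl-bearing carbon has a charge of -0.12 e on N1 at the reactant end of the path and a charge of -0.09 e on N1 at the transition state. Its partner has a charge of -0.10 e on N5 at the reactant end of the path and a charge of -0.06 e on N5 at the transition state.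

B: That leaves the energies. What convention do they follow?

A: In what comes next, unless something else is named, an energy here is a free energy (low modes after Grimme, 1 atm) at ωB97M-V/def2-TZVP on geometries from B3LYP-D3(BJ)/def2-SVP in the gas phase, and a barrier is counted from the minimum at the reactant end of the path.

B: What does the whole step come to, from cage to products?

A: The calculation arrives at a -43.0 kcal/mol reaction energy in free energy (low modes after Grimme, 1 atm) between the minima at the two ends of the path at ωB97M-V/def2-TZVP//B3LYP-D3(BJ)/def2-SVP in the gas phase.

B: Does a surrounding continuum move the climb?

A: Going from the gas phase to the SMD (solvation model based on density) continuum model of acetonitrile at B3LYP-D3(BJ)/def2-SVP, in electronic energy, raises the barrier, counted from the reactant at its lowest located minimum, by 2.1 kcal/mol. Going from the gas phase to a conductor-like polarizable continuum model of acetonitrile at B3LYP-D3(BJ)/def2-SVP, in electronic energy, raises the barrier, counted from the reactant at its lowest located minimum, by 1.7 kcal/mol. Going from the gas phase to a conductor-like polarizable continuum model of toluene at B3LYP-D3(BJ)/def2-SVP, in electronic energy, moves the barrier, counted from the reactant at its lowest located minimum, by 0.9 kcal/mol, which counts as about the same.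

B: And the barrier itself, across the levels?

A: On the geometries optimised at B3LYP-D3(BJ)/def2-SVP, the saddle point's and those of the minima on both sides, the barrier in free energy (low modes after Grimme, 1 atm) above the minimum at the reactant end of the path in the gas phase comes to 5.2 kcal/mol at B3LYP-D3(BJ)/def2-SVP, 4.8 kcal/mol at B3LYP/6-31G(d), 3.9 kcal/mol at B3LYP-D3(BJ)/def2-TZVP, 7.5 kcal/mol at M06-2X/6-311+G(d,p) and 8.7 kcal/mol at ωB97M-V/def2-TZVP. The blind forecast of 18.0 kcal/mol for the barrier in free energy (low modes after Grimme, 1 atm) above the minimum at the reactant end of the path at ωB97M-V/def2-TZVP//B3LYP-D3(BJ)/def2-SVP in the gas phase came out 9.3 kcal/mol too high.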